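Start from the drawing: `C[C:3]#[N+:4][O-:9].C/[CH:8]=[N:7]/c1ccc(F)cc1>>C[C:3]1=[N:4][O:9][C@@H:8](C)[N:7]1c1ccc(F)cc1`. On the left, C3 carries a methyl group and is triple-bonded to N4, and N4 carries O9, with the formal plus on N4 and the formal minus on O9. In the other molecule, C8 carries a methyl group and a hydrogen, and N7 carries a phenyl ring with fluorine para to N7. On the right, both methyl groups and the ring are still in place, and C8 is now a stereocentre.

As drawn, from left to right, this step is a 1,3-dipolar cycloaddition of a nitrile oxide to an imine. Partner A is `C[C:3]#[N+:4][O-:9]`, which bears C3, N4 and O9, and partner B is `C/[CH:8]=[N:7]/c1ccc(F)cc1`, which bears N7 and C8.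

Reading the two sides against each other: two bonds form, C3-N7 and O9-C8. The product holds a ring of five atoms. N7-C8 drops to a single bond. C3-N4 is drawn triple on the left and double on the right. Nothing breaks outright.

Convention for these notes: by bond order is meant the Wiberg bond order in the IAO basis, by charge the IAO charge, at B3LYP-D3(BJ)/def2-SVP.

Open questions for the saddle point: how long are C3-N7 and O9-C8 there, how far has each come, and where does the structure lie between the two ends of the path? After that: how high is the climb, where does the step end, which partner gives electrons, and what does the bending of each partner cost?

The optimised transition state has 2.02 Å for C3-N7 and 2.33 Å for O9-C8 at the transition state. For comparison, take C3-N7 measuring 1.39 Å at the product end of the path and O9-C8 measuring 1.42 Å.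

Now the progress. The new bonds carry a C3-N7 bond order of 0.34 at the transition state and an O9-C8 bond order of 0.20. The bonds drawn in the two partners carry a C3-N4 bond order of 2.10, an N7-C8 bond order of 1.63 and an N4-O9 bond order of 1.32. C3-N7 has made 31% of its change in bond order, and O9-C8 has made 21% of its change in bond order. On average the two forming bonds stand at 26% of their change in bond order. As for where the structure lies, this is an early transition state. The saddle point has a single imaginary frequency of 415i cm-1, and of the stretching of the two forming bonds in the imaginary mode, C3-N7 makes up 77%.

Next, the climb. Here the level is ωB97M-V/def2-TZVP//B3LYP-D3(BJ)/def2-SVP in the gas phase, energies are told in enthalpy and a barrier is measured from the separated molecules, save where something else is named. The calculation gives a barrier that comes to 9.1 kcal/mol above the separated molecules, in enthalpy at ωB97M-V/def2-TZVP//B3LYP-D3(BJ)/def2-SVP in the gas phase. The step ends with a -40.9 kcal/mol reaction energy between the separate, relaxed molecules of the two sides, in enthalpy at ωB97M-V/def2-TZVP//B3LYP-D3(BJ)/def2-SVP in the gas phase.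

Which partner gives electrons? Partner B has given up 0.07 e of charge at the transition state, and partner A has taken up 0.07 e of charge at the transition state.

What does it cost, in electronic energy, to bend each partner into shape, and what comes back from their interaction? The 23.1 kcal/mol of electronic energy to distort partner A, the 2.3 kcal/mol of electronic energy to distort partner B and the electronic interaction energy of -19.9 kcal/mol between them add up to the barrier of 5.5 kcal/mol in electronic energy above the separated molecules at B3LYP-D3(BJ)/def2-SVP in the gas phase.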